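`C[C:1]#[N+:2][CH-:8][C:3](Oc1ccccc1)=[CH2:9]>>C[C:1]1=[N:2][CH:8]=[C:3](Oc2ccccc2)[CH2:9]1`

`C[C:1]#[N+:2][CH-:8][C:3](C1OCCO1)=[CH2:9]>>C[C:1]1=[N:2][CH:8]=[C:3](C2OCCO2)[CH2:9]1`

As drawn, from left to right, either reaction is a 1,5-electrocyclisation of a C-vinyl nitrile ylide.

The phenoxy member and the 1,3-dioxolan-2-yl member start from the same open chain. A methyl group sits on C1, and C1 is triply bonded to N2, which carries the formal positive charge. N2 is joined to C8, a carbon with one hydrogen and the formal negative charge, and C8 is joined to C3, which is doubly bonded to the terminal methylene carbon C9. In both reactions one bond forms, C1-C9, and no bond breaks. C3-C9 drops to a single bond, C8-C3 rises to a double bond, and C1-N2 is drawn triple in the reactant and double in the product. The product carries no formal charges.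

The one group that is changed stands on C3, an atom next to C9, which is one end of the new bond. In the phenoxy member, C3 bears an oxygen that links it to a benzene ring. In the 1,3-dioxolan-2-yl member, C3 bears a carbon that stands between the two oxygens of a saturated ring. Each product contains a five-membered ring of four carbons and one nitrogen, with the methyl group and its member's group as substituents.

Either member's barrier starts from the reactant at its lowest located minimum; two barriers that lie 1.0 kcal/mol or less apart count as too close to call; electronic energy and the gas phase apply to every barrier here; each structure is the one optimised at B3LYP-D3(BJ)/def2-SVP, whatever the level of its energy. The barriers at B3LYP-D3(BJ)/def2-SVP are 13.6 kcal/mol for the phenoxy member and 12.8 kcal/mol for the 1,3-dioxolan-2-yl member; the gap, 0.8 kcal/mol, is too close to call. At ωB97M-V/def2-TZVP one finds a barrier of 11.4 kcal/mol for the phenoxy member and of 10.2 kcal/mol for the 1,3-dioxolan-2-yl member; the 1,3-dioxolan-2-yl member's is the lower by 1.2 kcal/mol. The barriers move by -2.2 kcal/mol for the phenoxy member and by -2.6 kcal/mol for the 1,3-dioxolan-2-yl member between B3LYP-D3(BJ)/def2-SVP and ωB97M-V/def2-TZVP; the gap between the two, counted as the 1,3-dioxolan-2-yl member's barrier less the phenoxy member's, changes from -0.8 kcal/mol to -1.2 kcal/mol, by 0.4 kcal/mol. For the 112 pairs counted in this class, which 98 reactions make up, the median size of a barrier's move is 2.3 kcal/mol, that of a gap's move 0.4 kcal/mol; 0.8 kcal/mol or less is the move of eight gaps in ten; of the 57 pairs whose gap is called at B3LYP-D3(BJ)/def2-SVP, the order at ωB97M-V/def2-TZVP is the same in 44, the reverse in none and too close to call in 13; this pair is among those counted. Where a further pair of the class comes in, the estimate of the gap at ωB97M-V/def2-TZVP is the gap at B3LYP-D3(BJ)/def2-SVP, to within 0.8 kcal/mol in eight cases of ten; against a gap's 0.4 kcal/mol, a barrier's own median move is 2.3 kcal/mol: twice as much or more; these numbers are on the change of level alone, not on how true either level is. The gap of this pair moves by 0.4 kcal/mol, which lies within the 0.8 kcal/mol that covers eight cases of ten; too close to call at B3LYP-D3(BJ)/def2-SVP, the pair's order is called at ωB97M-V/def2-TZVP: the 1,3-dioxolan-2-yl member has the lower barrier.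

How often such an estimate holds was counted on some computed cases of the class; for further cases it may hold less often.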